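Which groups sit on the reacting atoms of `COC(=O)[C:6](C#N)=[N+:1]=[N-:5].C[C:3]#[C:8]C#N>>COC(=O)[C@@:6]1(C#N)[N:1]=[N:5][C:8](C#N)=[C:3]1C`? On the left, the diazo compound `COC(=O)[C:6](C#N)=[N+:1]=[N-:5]` carries a methyl ester group and a cyano group on C6, the carbon attached to the nitrogen pair N1 and N5; N1 bears the formal positive charge and N5 the formal negative one. The alkyne `C[C:3]#[C:8]C#N` has a methyl group on C3 and a cyano group on C8.

The step drawn here, read from left to right, is a 1,3-dipolar cycloaddition of a diazo compound to an alkyne.

What stands on the right? One molecule, `COC(=O)[C@@:6]1(C#N)[N:1]=[N:5][C:8](C#N)=[C:3]1C`, holds every atom of the two on the left. Its ring has five atoms: C6, N1, N5, C8 and C3, in that order. Neither nitrogen carries a formal charge there.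

Which bonds are new? Two bonds form. C6-C3 forms between the diazo carbon and the methyl-bearing end of the alkyne, and N5-C8 forms between the terminal nitrogen and the cyano-bearing end.

What becomes of the bonds already drawn between the reacting atoms? C6-N1 drops to a single bond, and the triple bond C3-C8 drops to a double bond.

What is new at C6 itself? C6 has no stereo mark on the left, and on the right it is drawn as a stereocentre of one configuration.

Everything here is at B3LYP-D3(BJ)/def2-SVP in the gas phase, the geometries and harmonic frequencies too; a reaction energy here is the product side's energy less the reactant side's, taken between the separate, relaxed molecules of the two sides; the class is one in which two molecules become one. This step's reaction energy is -33.4 kcal/mol in electronic energy and -30.3 kcal/mol with zero-point energy: a correction of +3.1 kcal/mol. The correction is a change in zero-point energy, the energy that every vibration keeps even at absolute zero: where two molecules join, part of their translation and rotation turns into new vibrations, which add to the product side's zero-point energy. Class aside, over 22,029 computed steps in which two molecules become one, none larger than 28 non-hydrogen atoms, the corrections centre on a median of +4.5 kcal/mol, with four in five between +3.4 kcal/mol and +5.6 kcal/mol; for a similar step of a class not counted here: add 4.5 kcal/mol to its electronic reaction energy; margin 1.1 kcal/mol. That margin comes from the classes counted, most of them cycloadditions, and holds less often outside them. In this class by itself 479 steps are counted: a median correction of +4.5 kcal/mol, with four in five from +3.7 kcal/mol to +5.4 kcal/mol; the step told here stands under that range. On a further step of the class the estimate of the reaction energy with zero-point energy is its electronic reaction energy plus 4.5 kcal/mol, give or take 0.9 kcal/mol, as far as that range reaches from the median; what the margin covers is the correction's spread, not the error of a reaction energy. For this step the count of molecules alone leads to -28.9 kcal/mol, the calculation to -30.3 kcal/mol: a gap of 1.4 kcal/mol, outside the count's margin of 1.1 kcal/mol. With the class known, -33.4 kcal/mol plus 4.5 kcal/mol comes to -28.9 kcal/mol, which leaves 1.4 kcal/mol to the computed -30.3 kcal/mol, outside the class's margin of 0.9 kcal/mol; of the two rules neither lands nearer.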